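Start with what the forecaster could see: the two structures, the bonds that change, the level, the medium and what was asked. And what was hidden from it? Every number of the calculation. Here is the reaction, so that you can read it as the forecaster did: `C[C:7](=[CH2:1])[C:9](F)=[CH2:8].CN(C)C(=O)C[CH:4]=[O:2]>>CN(C)C(=O)C[C@@H:4]1[CH2:8][C:9](F)=[C:7](C)[CH2:1][O:2]1`.

The step drawn here, read from left to right, is a hetero-Diels-Alder reaction of a diene with a heterodienophile.

Partner A is `[CH2:1]=[C:7](C)[C:9](=[CH2:8])F`, which bears C1, C7, C8 and C9, and partner B is `CN(C)C(=O)C[CH:4]=[O:2]`, which bears O2 and C4.

Now read the drawing with me. C1 and C8 are the two methylene ends of partner A, C7 carries the methyl group and C9 carries the fluorine. In partner B, C4 is double bonded to O2, and a methylene links C4 to the dimethylamide group. Two bonds form, C8-C4 and C1-O2, and a six-membered ring closes.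

How would you reason from there? The forecaster reasoned that the fluorine on C9 would donate lone-pair density and push it onto C8. It concluded that C8 would be the more nucleophilic end of the diene. The forecaster judged C4 to be the electrophilic end of the aldehyde. It expected the amide carbonyl to deplete C4 further through the methylene. The C8-C4 contact should therefore be the leading interaction and the shorter of the two forming bonds. The forecaster expected C1-O2 to lag because oxygen would be a weaker nucleophile toward the methyl-substituted end. The forecaster judged the aldehyde to carry no strong activating substituent and guessed its barrier from that. The forecaster inferred from the two forming bonds that the transition state should be neither very early nor very late, and it concluded that the state would be central.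

Now to the calculation. What kind of saddle point do you get? The optimised structure has a single imaginary frequency of 550i cm-1, and the path runs in one stage. The transition state is exo, with the reacting atoms in a ring of six atoms.

Take the carbon-carbon contact, where you find C8-C4 at 1.99 Å at the transition state. The forecast of 2.05 Å for C8-C4 proved 0.06 Å too long, which counts as a hit.

And the oxygen end? Here the distance comes out as C1-O2 at 2.12 Å. The forecast of 2.30 Å for C1-O2 proved 0.18 Å too long.

For scale, the ring closes with C8-C4 at 1.55 Å at the product end of the path and C1-O2 at 1.42 Å.

How high is the climb, and what do the partners pay for it? Unless something else is named, an energy here is an electronic energy with zero-point energy at ωB97M-V/def2-TZVP on geometries from B3LYP-D3(BJ)/def2-SVP in the gas phase and a barrier is counted from the separated molecules. Look at the cost of bending each molecule: the electronic distortion energy of partner A at B3LYP-D3(BJ)/def2-SVP in the gas phase, 25.5 kcal/mol, is larger than that of partner B, 18.6 kcal/mol. Against that cost stands an electronic interaction energy of -28.7 kcal/mol between the two distorted partners at the transition state at B3LYP-D3(BJ)/def2-SVP in the gas phase.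

One count of the climb gives a 15.3 kcal/mol barrier above the separated molecules, in electronic energy at B3LYP-D3(BJ)/def2-SVP in the gas phase. Next comes a 23.8 kcal/mol barrier above the separated molecules, in electronic energy with zero-point energy at ωB97M-V/def2-TZVP//B3LYP-D3(BJ)/def2-SVP in the gas phase. The blind forecast of 27.5 kcal/mol for the barrier in electronic energy with zero-point energy above the separated molecules at ωB97M-V/def2-TZVP//B3LYP-D3(BJ)/def2-SVP in the gas phase proved 3.7 kcal/mol too high.

Now the bonds themselves. Bond orders are Wiberg bond orders in the IAO basis and charges are IAO charges, at B3LYP-D3(BJ)/def2-SVP. At the saddle point you see a C8-C4 bond order of 0.51 at the transition state and a C1-O2 bond order of 0.31. The two forming bonds have made 42% of their change in bond order on average. The calculation also assigns a synchronicity of 0.77 at the transition state.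

And the electrons? Partner A has given up 0.25 e of charge at the transition state, and partner B has taken up 0.25 e of charge at the transition state.

So where on the path does this saddle point sit? The blind forecast that the transition state would be central holds: this is a central transition state.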